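A: Take `CC/[C:6](C(=[OH+])[CH:8]=[CH2:5])=[CH:9]\C(F)(F)F>>CC[C:6]1=C(O)[CH+:8][CH2:5][C@H:9]1C(F)(F)F`. The bond to make is C5-C9, and no bond is drawn as broken.

B: Then what becomes of the two double bonds on either side of the carbonyl carbon?

A: C5-C8 drops to a single bond. C6-C9 drops to a single bond as well, while the bond from C6 to the carbonyl carbon rises to a double bond.

B: And the groups and the charge?

A: C9 carries the trifluoromethyl group, C6 carries the ethyl group, and C5 is the methylene end. The positive charge is drawn on the oxygen on the left and on C8 on the right, where the oxygen has become a neutral hydroxyl group. The product holds a ring of five atoms.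

A: The step drawn here, read from left to right, is a Nazarov cyclisation.

B: So what is open? How high is the barrier to closing that ring? Does its number move when the energy is taken at other levels on the same geometries? And where does the step end?

A: A barrier needs its terms stated. What follows is electronic energy at ωB97M-V/def2-TZVP on geometries from B3LYP-D3(BJ)/def2-SVP in the gas phase wherever nothing else is named, with each barrier counted from the reactant at its lowest located minimum.

B: Then how high is it?

A: The ring closure has a 14.1 kcal/mol barrier in electronic energy above the reactant at its lowest located minimum at ωB97M-V/def2-TZVP//B3LYP-D3(BJ)/def2-SVP in the gas phase.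

B: What do the other levels give for that same saddle point?

A: The barrier in electronic energy above the reactant at its lowest located minimum in the gas phase, always with the saddle point and the minima on both sides as optimised at B3LYP-D3(BJ)/def2-SVP, comes to 14.2 kcal/mol at B3LYP-D3(BJ)/def2-SVP, 14.2 kcal/mol at M06-2X/6-31G(d), 14.7 kcal/mol at M06-2X/def2-TZVP and 14.1 kcal/mol at ωB97M-V/def2-TZVP.

B: Counted against the level that produced the geometries, what are the shifts?

A: Going from B3LYP-D3(BJ)/def2-SVP to M06-2X/6-31G(d)//B3LYP-D3(BJ)/def2-SVP, in electronic energy in the gas phase, moves the barrier, counted from the reactant at its lowest located minimum, by 0.0 kcal/mol, which counts as about the same. Next, going from B3LYP-D3(BJ)/def2-SVP to M06-2X/def2-TZVP//B3LYP-D3(BJ)/def2-SVP, in electronic energy in the gas phase, moves the barrier, counted from the reactant at its lowest located minimum, by 0.5 kcal/mol, which counts as about the same.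

B: Where does the step lead, then, once the ring is closed?

A: The ring closure has a reaction energy in electronic energy between the minima at the two ends of the path at ωB97M-V/def2-TZVP//B3LYP-D3(BJ)/def2-SVP in the gas phase that comes to -17.7 kcal/mol. The same path has a reaction energy in electronic energy between the minima at the two ends of the path at B3LYP-D3(BJ)/def2-SVP in the gas phase that comes to -16.9 kcal/mol.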